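Groups first. In methanol, `[CH3:4][OH:6]`, the carbon C4 bears three hydrogens, one of them named H4, and the oxygen O6, and O6 bears H6 and nothing else. The imine `CC(C)CC/[CH:7]=[N:8]/C` has a double bond between C7 and N8. C7 bears one hydrogen and an open alkyl chain: two methylene groups in a row, then a methine carrying two methyl groups. N8 bears one methyl group and has no hydrogen. The chain and the methyl group on N8 stand on opposite sides of the double bond as drawn. The two molecules go over into formaldehyde, `[CH2:4]=[O:6]`, and the secondary amine `CC(C)CC[CH2:7][NH:8]C`. As drawn, from left to right, this step is an uncatalysed transfer of two hydrogens from an alcohol to an imine.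

Each of the two hydrogens has its own pair of atoms. H4 starts on carbon and ends on carbon: the H4-C4 bond breaks and the new bond H4-C7 forms. H6 starts on oxygen and ends on nitrogen: the O6-H6 bond breaks and the new bond H6-N8 forms. No bond between heavy atoms forms or breaks: C4 stays bonded to O6, and C7 stays bonded to N8. C4-O6 rises to a double bond, and C7-N8 drops to a single bond. In the amine, C7 now bears two hydrogens, the chain and N8, while N8 bears the former H6, its methyl group and C7. In formaldehyde, C4 keeps its two unnamed hydrogens, and O6 carries no hydrogen.

Geometries from B3LYP-D3(BJ)/def2-SVP; on them electronic energies in the gas phase, barriers from the separated molecules. From B3LYP-D3(BJ)/def2-SVP to ωB97M-V/def2-TZVP this step's barrier goes from 19.0 kcal/mol to 29.5 kcal/mol: by +10.5 kcal/mol. In its class, 50 steps computed alike, the same change comes to +10.6 kcal/mol in the median and to between +10.3 kcal/mol and +12.3 kcal/mol in eight of ten: this step lies inside that span. For a next step of this class computed alike: add the class's median to the barrier at B3LYP-D3(BJ)/def2-SVP and allow for 1.7 kcal/mol: in eight of ten or more of these steps the sum lay that near the barrier at ωB97M-V/def2-TZVP. This step's own sum, 29.6 kcal/mol, misses its barrier at ωB97M-V/def2-TZVP by 0.1 kcal/mol: within the allowance; without the median added the miss is 10.5 kcal/mol; this step is one of the 50 steps counted.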